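The step under discussion is `CCC[C:1]#[N+:2][S-:5].C1CC1[CH:3]=[CH2:7]>>CCC[C:1]1=[N:2][S:5][C@@H:3](C2CC2)[CH2:7]1`. On the left, a propyl chain sits on C1, which is bonded to N2, and S5 is the terminal atom on the far side of N2. N2 bears the formal positive charge and S5 the formal negative one. In the second molecule, a cyclopropyl group sits on C3, and C7 is a methylene end that carries no substituent.

As drawn, from left to right, this step is a 1,3-dipolar cycloaddition of a nitrile sulfide to an alkene.

Two bonds form, C1-C7 and S5-C3. C7-C3 drops to a single bond. C1-N2 is drawn as a triple bond on the left and as a double bond on the right. The product as drawn contains a five-membered ring, with the propyl chain and the cyclopropyl group kept as substituents.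

The saddle point of this step and the minima on both sides were optimised at B3LYP-D3(BJ)/def2-SVP. The levels B3LYP/6-31G(d) and M06-2X/6-31G(d) enter as single points on those structures. How high is the barrier at the level of the geometry? What does each of the other levels give, for the barrier and for the reaction energy?

What follows is electronic energy at B3LYP-D3(BJ)/def2-SVP in the gas phase wherever nothing else is named, with each barrier counted from the separated molecules. For the level of the geometry, the calculation gives a barrier in electronic energy above the separated molecules at B3LYP-D3(BJ)/def2-SVP in the gas phase that comes to 4.2 kcal/mol. The step as a whole carries a reaction energy in electronic energy between the separate, relaxed molecules of the two sides at B3LYP-D3(BJ)/def2-SVP in the gas phase that comes to -43.8 kcal/mol.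

The next level to examine uses the same hybrid name without the dispersion suffix, on a different basis set. The saddle point now stands at a barrier in electronic energy above the separated molecules at B3LYP/6-31G(d)//B3LYP-D3(BJ)/def2-SVP in the gas phase that comes to 12.3 kcal/mol. Set against B3LYP-D3(BJ)/def2-SVP, B3LYP/6-31G(d)//B3LYP-D3(BJ)/def2-SVP raises the barrier, counted from the separated molecules, by 8.1 kcal/mol, both in electronic energy in the gas phase. The step as a whole now carries a reaction energy in electronic energy between the separate, relaxed molecules of the two sides at B3LYP/6-31G(d)//B3LYP-D3(BJ)/def2-SVP in the gas phase that comes to -35.4 kcal/mol.

The remaining level is a different functional on that same basis set. Here the saddle point stands at a barrier in electronic energy above the separated molecules at M06-2X/6-31G(d)//B3LYP-D3(BJ)/def2-SVP in the gas phase that comes to 8.7 kcal/mol. Set against B3LYP-D3(BJ)/def2-SVP, M06-2X/6-31G(d)//B3LYP-D3(BJ)/def2-SVP raises the barrier, counted from the separated molecules, by 4.5 kcal/mol, both in electronic energy in the gas phase. For the step as a whole, this last single point yields a reaction energy in electronic energy between the separate, relaxed molecules of the two sides at M06-2X/6-31G(d)//B3LYP-D3(BJ)/def2-SVP in the gas phase that comes to -48.0 kcal/mol.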